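Start with the reaction as drawn: `c1ccc([N-:4][N+:2]#[CH:6])cc1.COC[CH:1]=[CH2:7]>>COC[C@H:1]1[CH:6]=[N:2][N:4](c2ccccc2)[CH2:7]1`. Now look at the groups on and next to the reacting atoms. In the left-hand partner, N4 carries a phenyl ring and is bonded to N2, and N2 is bonded to C6, a carbon with one hydrogen. On the alkene, C1 carries the methoxymethyl group and C7 is a methylene end. As drawn, from left to right, this step is a 1,3-dipolar cycloaddition of a nitrile imine to an alkene.

What has to happen? Two bonds form, C6-C1 and N4-C7, and the product contains a ring of five atoms, with the phenyl ring on N4 and the methoxymethyl group on C1. C1-C7 drops to a single bond. C6-N2 is drawn triple on the left and double on the right.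

Where was the saddle point found? It was optimised at B3LYP-D3(BJ)/def2-SVP, as were the minima on both sides, and at the saddle point the reacting atoms form a ring of five atoms. Every other level you meet here is a single point on those geometries. Two questions are open. How high is the barrier at each level? And how far does each number lie from the value at the geometry's own level?

What follows is electronic energy at B3LYP-D3(BJ)/def2-SVP in the gas phase, with each barrier counted from the separated molecules, wherever nothing else is named. The step carries a 2.6 kcal/mol barrier in electronic energy above the separated molecules at B3LYP-D3(BJ)/def2-SVP in the gas phase.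

What about the single points? The first of them gives the step a 7.7 kcal/mol barrier in electronic energy above the separated molecules at B3LYP/6-31G(d)//B3LYP-D3(BJ)/def2-SVP in the gas phase. With a different basis set, the step has a 9.4 kcal/mol barrier in electronic energy above the separated molecules at B3LYP/def2-SVP//B3LYP-D3(BJ)/def2-SVP in the gas phase. What does a different functional give? Here you find a 5.0 kcal/mol barrier in electronic energy above the separated molecules at ωB97X-D/def2-SVP//B3LYP-D3(BJ)/def2-SVP in the gas phase. Its second basis set brings a 7.4 kcal/mol barrier in electronic energy above the separated molecules at ωB97X-D/def2-TZVP//B3LYP-D3(BJ)/def2-SVP in the gas phase. One level remains, and it gives the step a 5.8 kcal/mol barrier in electronic energy above the separated molecules at ωB97M-V/def2-TZVP//B3LYP-D3(BJ)/def2-SVP in the gas phase.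

Now the two ends of the step: how much energy lies between them? The geometry's own level gives a reaction energy that comes to -65.1 kcal/mol in electronic energy between the separate, relaxed molecules of the two sides at B3LYP-D3(BJ)/def2-SVP in the gas phase. In the same order of levels, you then have a reaction energy that comes to -59.7 kcal/mol in electronic energy between the separate, relaxed molecules of the two sides at B3LYP/6-31G(d)//B3LYP-D3(BJ)/def2-SVP in the gas phase. Next comes a reaction energy that comes to -58.7 kcal/mol in electronic energy between the separate, relaxed molecules of the two sides at B3LYP/def2-SVP//B3LYP-D3(BJ)/def2-SVP in the gas phase. The following pair brings a reaction energy that comes to -74.5 kcal/mol in electronic energy between the separate, relaxed molecules of the two sides at ωB97X-D/def2-SVP//B3LYP-D3(BJ)/def2-SVP in the gas phase and a reaction energy that comes to -67.6 kcal/mol in electronic energy between the separate, relaxed molecules of the two sides at ωB97X-D/def2-TZVP//B3LYP-D3(BJ)/def2-SVP in the gas phase. The series closes with a reaction energy that comes to -69.2 kcal/mol in electronic energy between the separate, relaxed molecules of the two sides at ωB97M-V/def2-TZVP//B3LYP-D3(BJ)/def2-SVP in the gas phase.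

Back to the barrier, then, with each single point set against the geometry's own level. How far apart do the numbers stand? In electronic energy in the gas phase, the change from B3LYP-D3(BJ)/def2-SVP to B3LYP/6-31G(d)//B3LYP-D3(BJ)/def2-SVP raises the barrier, counted from the separated molecules, by 5.1 kcal/mol. Next, in electronic energy in the gas phase, the change from B3LYP-D3(BJ)/def2-SVP to B3LYP/def2-SVP//B3LYP-D3(BJ)/def2-SVP raises the barrier, counted from the separated molecules, by 6.8 kcal/mol. For the following level, in electronic energy in the gas phase, the change from B3LYP-D3(BJ)/def2-SVP to ωB97X-D/def2-SVP//B3LYP-D3(BJ)/def2-SVP raises the barrier, counted from the separated molecules, by 2.4 kcal/mol. With its second basis set, in electronic energy in the gas phase, the change from B3LYP-D3(BJ)/def2-SVP to ωB97X-D/def2-TZVP//B3LYP-D3(BJ)/def2-SVP raises the barrier, counted from the separated molecules, by 4.8 kcal/mol. Finally, in electronic energy in the gas phase, the change from B3LYP-D3(BJ)/def2-SVP to ωB97M-V/def2-TZVP//B3LYP-D3(BJ)/def2-SVP raises the barrier, counted from the separated molecules, by 3.2 kcal/mol.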